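`CO[C:1]1=[N:4][C@H:3](c2cccc(C(F)(F)F)c2)[CH2:9]1`

The bonds to be made and broken lie among four labelled atoms, C1, N4, C3 and C9, in the reaction `CO[C:1]1=[N:4][C@H:3](c2cccc(C(F)(F)F)c2)[CH2:9]1>>CO[C:1](/[N:4]=[CH:3]/c1cccc(C(F)(F)F)c1)=[CH2:9]`. The reactant, `CO[C:1]1=[N:4][C@H:3](c2cccc(C(F)(F)F)c2)[CH2:9]1`, contains a four-membered ring with one carbon-nitrogen double bond in it. Going round that ring, C1 is double-bonded to N4, N4 is singly bonded to C3, C3 is singly bonded to C9, and C9 is singly bonded back to C1. The product, `C=C(/N=C/c1cccc(C(F)(F)F)c1)OC`, is an open chain carrying an aryl group. As drawn, from left to right, this step is a four-electron ring opening of a 1-azetine.

Read across the arrow, the ring opens at one place. C9-C3 breaks, and C3 and C9 end with no bond between them. No bond forms between atoms that stand apart in the reactant. C9-C1 rises to a double bond. N4-C3 rises to a double bond. C1-N4 drops to a single bond. The four atoms thus end as a chain running C9, C1, N4, C3, with a double bond at each end of it and a single bond at its centre.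

The groups on these atoms stay in place across the arrow. C1 carries a methoxy group, bound through its oxygen, in both structures. C3 carries one hydrogen and an aryl group, a phenyl ring with a trifluoromethyl group at the meta position to the bond to C3. In the reactant C3 is a stereocentre, drawn with a defined configuration. In the product C3 is a carbon of the double bond to N4, and that double bond is drawn with a defined geometry. C9 is a methylene group on both sides: a ring member between C1 and C3 in the reactant, and the terminal methylene end of the chain in the product. N4 carries no substituent, and its only neighbours are C1 and C3 in both structures.

Counted from the minimum at the reactant end of the path, the energies are electronic, at B3LYP-D3(BJ)/def2-SVP in the gas phase; how far a bond has come is measured by the share made of its change in Wiberg bond order from end to end of the path. The step has a barrier of 29.1 kcal/mol and a reaction energy of -1.0 kcal/mol. The saddle point in numbers: C9-C3 2.16 Å (bond order 0.53). At the saddle point the breaking bond has come 48% of its way; its class, 284 steps computed alike, has a median of 46%, with eight of ten from 44% to 50%: this step lies inside that span. Cut in two at their median reaction energy, -6.2 kcal/mol, these steps part so: the more downhill half has its saddle points at a median of 45%, the other half at 47%: in this class the bonds have come less far at the saddle points of the more downhill steps; this step is of the less downhill half. Its class beside two others computed alike, in the order of their median reaction energies; each gives that median and the median of how far the bonds have come at the saddle points: 196 steps of the kind a retro-Diels-Alder loss of dinitrogen from the bicyclic adduct of an azine and an alkene: -35.2 kcal/mol, 39%; 90 steps of the kind a Wolff rearrangement: -23.2 kcal/mol, 40%; this step's own class, 284 steps: -6.2 kcal/mol, 46%. On a next step of this step's class allow for 4 points to either side of the class's median: eight of ten or more of its steps lie within that; less far the more downhill that next step is. With the geometries unchanged, a better level, ωB97M-V/def2-TZVP, gives this step a barrier of 34.3 kcal/mol and a reaction energy of +5.6 kcal/mol. In electronic energy the path therefore ends above its start, not below. A path's ends need not be the lowest conformers: between the lowest located minima of the two sides, ωB97M-V/def2-TZVP gives an electronic reaction energy of +1.6 kcal/mol. At ωB97M-V/def2-TZVP the median reaction energy for this step's class would be about -1 kcal/mol in place of -6.2 kcal/mol. At ωB97M-V/def2-TZVP the median reaction energy for the Wolff rearrangement would be about -33 kcal/mol in place of -23.2 kcal/mol.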